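Two bonds change hands in `C[CH:4]=[C:3]=[CH:9][O:8]O>>C[CH:4]([C:3]#[CH:9])[O:8]O`. The reactant as drawn is an allene with a methyl group at one end and a hydroperoxy group at the other; the product is a terminal alkyne whose neighbouring carbon holds the methyl and the hydroperoxy group. C4-O8 forms and C9-O8 breaks, and the reacting atoms close a ring of four atoms at the transition state.

In e, and in the order reactant end of the path, transition state, product end, the labelled atoms bear these IAO charges, at B3LYP-D3(BJ)/def2-SVP: C4 -0.13, 0.03, 0.10; C3 -0.05, -0.08, -0.03; C9 0.03, -0.07, -0.21; O8 -0.19, -0.32, -0.23. O8 is the inner oxygen of the hydroperoxy group, bonded to carbon on one side and to the hydroxyl oxygen on the other, and the largest shift toward negative charge among the labelled atoms on the way to the transition state is O8's: 0.13 e. C4 is the allene terminus that holds the methyl group and one hydrogen; among the labelled atoms C4 has become more positive by 0.16 e on the way to the transition state, more than any other.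

Once more in the order reactant end of the path, transition state, product end, the bonds that change have these Wiberg orders (IAO basis, at B3LYP-D3(BJ)/def2-SVP): C4-O8 0.03, 0.39, 0.93; C9-O8 1.02, 0.40, 0.02; C4-C3 1.94, 1.43, 1.03; C9-C3 1.85, 2.39, 2.89. C9-O8 ties the hydroperoxy group to the allene end that bears a single hydrogen, while C4-O8 ties it to the methyl-bearing carbon of the product; in the calculation, of the bonds that form or break, C9-O8, which breaks, has come furthest at the transition state, 62% of its change in bond order, and C4-O8, which forms, least, 40%. C9-O8 makes up 75% of the stretching of the two forming and breaking bonds in the transition state's imaginary mode (278i cm-1): the largest share. The Wiberg orders of an atom's own changing bonds, summed at the reactant end of the path, then at the transition state, then at the product end: O8 (C4-O8 and C9-O8): 1.05, 0.79, 0.95, with its lowest value at the transition state; C4 (C4-O8 and C4-C3): 1.97, 1.82, 1.96, with its lowest value at the transition state. For the passage of the hydroperoxy group from C9 to C4 across the central carbon C3, the computed path has a barrier of 64.0 kcal/mol in electronic energy above the minimum at the reactant end of the path at ωB97M-V/def2-TZVP//B3LYP-D3(BJ)/def2-SVP in the gas phase.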